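`O=[C:3]=[CH:4]F.COC[CH:6]=[O:9]`

The one change is the halogen on C4: the fluoro member starts from `O=C=CF`, the bromo member from `O=C=CBr`. Both meet the same aldehyde, `COCC=O`, and nothing else in the two reactions differs. With its atoms labelled, the fluoro reaction is `O=[C:3]=[CH:4]F.COC[CH:6]=[O:9]>>COC[C@@H:6]1[C@@H:4](F)[C:3](=O)[O:9]1`, and the bromo reaction is `O=[C:3]=[CH:4]Br.COC[CH:6]=[O:9]>>COC[C@H:6]1[C@H:4](Br)[C:3](=O)[O:9]1`.

Where does the varied group stand relative to the bonds that change? Two bonds form, C4-C6 and C3-O9, and the product `COC[C@H:6]1[O:9][C:3](=O)[C@@H:4]1F` holds a four-membered ring. C4-C3 drops to a single bond, and C6-O9 drops to a single bond. The halogen stands directly on C4, an atom that gains a bond. C3, its neighbour, gains a bond as well.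

That leaves two questions open. How high is the barrier in each member? And what does the swap of one halogen for the other do at the transition state, to each new bond and to the charges on the two carbons of the starting halogen compound?

The barrier comes first. Unless something else is named, an energy here is an electronic energy at ωB97M-V/def2-TZVP on geometries from B3LYP-D3(BJ)/def2-SVP in the gas phase, and a barrier is counted from the separated molecules. In the calculation, from the fluoro member to the bromo member the barrier in electronic energy above the separated molecules at ωB97M-V/def2-TZVP//B3LYP-D3(BJ)/def2-SVP in the gas phase goes up by 6.1 kcal/mol, from 11.0 kcal/mol to 17.1 kcal/mol.

Now the two transition states, one feature at a time. Charges are IAO charges and bond orders are Wiberg bond orders in the IAO basis, at B3LYP-D3(BJ)/def2-SVP. For the position of the saddle point on the path, the transition state is early in both members.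

C4 carries the halogen, and C4-C6 is the new bond at that atom. How far has this bond come in each member, and what charges do its partner C6 and the oxygen O9 carry? Here the calculation finds that the two members are about the same in the share of its change in bond order that C4-C6 has made, the charge on C6 and the charge on O9, all at the transition state.

The other new bond is C3-O9, one atom away from the halogen. How far has it come? In the computed structures, the share of its change in bond order that C3-O9 has made at the transition state of the fluoro member, 37%, is smaller than that at the transition state of the bromo member, 43%.

Next come the two carbons that started out doubly bonded to each other. What charge sits on the atom that holds the halogen, and what sits on its neighbour? At the halogen's own carbon, the charge on C4 at the transition state of the bromo member, -0.40 e, is more negative than that at the transition state of the fluoro member, -0.05 e. At the neighbouring carbon, the charge on C3 at the transition state of the fluoro member, 0.42 e, is more negative than that at the transition state of the bromo member, 0.45 e.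

Where does each step end? Both reactions finish in the four-membered ring, `COC[C@H]1OC(=O)[C@@H]1F` for the fluoro member and `COC[C@@H]1OC(=O)[C@H]1Br` for the bromo member. Set side by side, the reaction energy in electronic energy between the separate, relaxed molecules of the two sides at ωB97M-V/def2-TZVP//B3LYP-D3(BJ)/def2-SVP in the gas phase for the bromo member, -39.4 kcal/mol, is higher than that for the fluoro member, -47.7 kcal/mol.

The geometries come with barriers of their own, and in the calculation the barrier in electronic energy above the separated molecules at B3LYP-D3(BJ)/def2-SVP in the gas phase for the fluoro member, 7.4 kcal/mol, is lower than that for the bromo member, 13.4 kcal/mol.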